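Which bonds change in the step `C[B:6](C)[CH2:2][C:5](c1cccnc1)=[O:4]>>C[B:6](C)[O:4][C:5](c1cccnc1)=[CH2:2]`, and how high is its barrier? In the reactant `C[B:6](C)[CH2:2][C:5](c1cccnc1)=[O:4]`, the boron atom B6 bears two methyl groups and the methylene carbon C2, three bonds in all. C2 bears two hydrogens and stands between B6 and the carbonyl carbon C5. C5 holds a double bond to O4, a single bond to C2 and a single bond to a pyridine ring. O4 is bound to C5 alone. The ring has six atoms as drawn, and its nitrogen lies two bonds from the ring carbon that bears the carbonyl group. No atom carries a formal charge. As drawn, from left to right, this step is a 1,3-shift of boron from carbon to oxygen in an alpha-boryl ketone. The reacting atoms form the open chain B6, C2, C5, O4, with B6 and O4 at its two ends and no bond between them in the reactant. Reactant and product hold the same atoms, so the step is an isomerisation. The new bond B6-O4 forms, and B6-C2 breaks. C2-C5 rises to a double bond. C5-O4 drops to a single bond. The two methyl groups remain on B6, the two hydrogens on C2 and the pyridine ring on C5. In the product `[CH2:2]=[C:5]([O:4][B:6](C)C)c1cccnc1`, O4 links C5 to B6, and C2 is a methylene end joined to C5 by the new double bond. B6 again has three bonds, now to O4 and the two methyl groups. Gas phase, electronic energies, barriers from the reactant at its lowest located minimum; the geometries come from B3LYP-D3(BJ)/def2-SVP. At B3LYP-D3(BJ)/def2-SVP this step's barrier is 9.8 kcal/mol, at ωB97M-V/def2-TZVP 8.9 kcal/mol: a move by -0.9 kcal/mol. Over 59 steps of the class, computed alike, that change has a median of -1.8 kcal/mol; its middle eight tenths run from -2.7 kcal/mol to -0.8 kcal/mol: this step lies inside that span. The barrier at B3LYP-D3(BJ)/def2-SVP with the class's median added came within 1.0 kcal/mol of the barrier at ωB97M-V/def2-TZVP in eight of ten or more of these steps: allow for as much on a next step of the class. This step's own sum, 8.0 kcal/mol, misses its barrier at ωB97M-V/def2-TZVP by 0.9 kcal/mol: within the allowance; with nothing added the two barriers lie 0.9 kcal/mol apart; this step is one of the 59 steps counted.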